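`[cH:10]1[cH:4][n:7][n:2][cH:8][n:3]1.COC(=O)[CH:6]=[CH2:1]`

Notes on this step, so I can rebuild it later. Start with what sits where. On the alkene, C6 carries the ester group and C1 is the methylene end. In the ring, C8 stands between two nitrogens, N2 and N3. C4 has N7 on one side and C10 on the other, and C10 has N3 as its other neighbour. N7 and N2 are bonded to each other, so the ring holds three nitrogens, two of them adjacent. Each of the three ring carbons carries one hydrogen.

The reaction as drawn: `[cH:10]1[cH:4][n:7][n:2][cH:8][n:3]1.COC(=O)[CH:6]=[CH2:1]>>COC(=O)[C@H:6]1[C@H:4]2[CH:10]=[N:3][C@H:8]([N:2]=[N:7]2)[CH2:1]1`. As drawn, from left to right, this step is a Diels-Alder reaction of an azine with an alkene.

Now the drawn changes. Two bonds form, C4-C6 and C8-C1. The ester-bearing carbon C6 ends up bonded to C4, the ring carbon next to N7, and the methylene carbon C1 ends up bonded to C8. C4 and C8 become the two bridgeheads, joined by three bridges of two atoms each: C6 and C1, N7 and N2, C10 and N3. C6-C1 drops to a single bond. N7-N2 rises to a double bond, and so does C10-N3. C4-N7, N2-C8, C10-C4 and C8-N3 each drop to a single bond.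

What would one expect from the structures alone? The forecaster reasoned that the ring nitrogens made the ring poor in electrons. It argued that the ester group made the alkene electron-poor as well. The forecaster judged this pairing mismatched, and it expected the step to be costly for that reason. The forecaster thought, probably wrongly, that C8 was the most electrophilic carbon of the ring because it sat between N2 and N3; nucleophiles usually attack this ring at C10. It reasoned, mistakenly, that C1 was the more nucleophilic end of the alkene because the ester group withdrew density from C6; the ester in fact makes C1 the electrophilic end. The forecaster concluded that C8-C1 would change before C4-C6. The forecaster expected a central transition state because the mismatch made the step costly. The path should run in one stage, a single passage over one saddle with no intermediate.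

Three questions to carry along the path: how high the climb is, where the transition state sits, and how the two new bonds stand against each other.

Time to walk it. For the energies, unless something else is named, an energy here is an electronic energy at B3LYP-D3(BJ)/def2-SVP in the gas phase, and a barrier is counted from the complex of the two partners. For the bonds, bond orders are Wiberg bond orders in the IAO basis and charges are IAO charges. The things to watch all the way are the two gaps that must close, C4-C6 and C8-C1. Near the reactant end the atoms stand like this: 2% into the stretch of the path in which the bonds change, the electronic energy at B3LYP-D3(BJ)/def2-SVP in the gas phase stands at 7.3 kcal/mol above the complex of the two partners; C4-C6 is 2.69 Å long (bond order 0.04), C8-C1 is 2.58 Å long (0.06).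

Next, look at the same two contacts further up the climb. 49% into that stretch the energy stands at 20.4 kcal/mol; C4-C6 is 2.23 Å long (bond order 0.30), C8-C1 is 2.09 Å long (0.38).

At 49% of that stretch the path is not yet at its end: the energy there lies 28.8 kcal/mol above the minimum at the product end of the path. The step comes out with a reaction energy of -8.4 kcal/mol in electronic energy between the minima at the two ends of the path at B3LYP-D3(BJ)/def2-SVP in the gas phase.

Where does the saddle point lie? The transition state lies at 53% of the stretch of the path in which the bonds change. And how high is it? The climb there is a barrier in electronic energy above the complex of the two partners at B3LYP-D3(BJ)/def2-SVP in the gas phase that comes to 20.6 kcal/mol. Right beside it stands a barrier in electronic energy above the complex of the two partners at ωB97M-V/def2-TZVP//B3LYP-D3(BJ)/def2-SVP in the gas phase that comes to 22.5 kcal/mol.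

On the height, the blind forecast of 24.0 kcal/mol for the barrier in electronic energy above the complex of the two partners at B3LYP-D3(BJ)/def2-SVP in the gas phase lies 3.4 kcal/mol over the calculated value. The blind forecast that the transition state would be central holds: judged by how far the bond changes have come, the transition state is central.

And the midpoints of the two new bonds? C4-C6 is half changed at 61% of the stretch of the path in which the bonds change, and C8-C1 is half changed at 55% of that stretch. For the sequence, the blind forecast that C8-C1 would change before C4-C6 along the path has the numbers leaning in its favour: they put C8-C1 ahead, though not by enough on every measure for a firm call. The forecast that the path would run in one stage holds: along the path the bonds change in one stage. For steps of this kind the more reliable ωB97M-V/def2-TZVP puts the reaction energy about 6 kcal/mol lower than B3LYP-D3(BJ)/def2-SVP does, which would make it about -14 kcal/mol for this step.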